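I start with the drawn structures. The diene is `C[C:7]1=[CH:8][CH:4]=[CH:5]C1`, a five-membered ring. C7 carries a methyl group. C5 carries only hydrogen and sits next to the ring methylene. The other molecule is `[CH2:1]=[CH:6][N+](=O)[O-]`. C6 bears the nitro group and C1 is a methylene end.

I pair the ends. C7-C1 forms. C5-C6 forms. C7-C8 drops to a single bond, and C4-C5 drops to a single bond as well. C8-C4 rises to a double bond. C1-C6 drops to a single bond. The reacting atoms make a ring of six at the transition state, and the approach is endo. The product is `C[C@]12C=C[C@H](C1)[C@@H]([N+](=O)[O-])C2`, with the methyl group on a bridgehead.

How high is the climb? The forecaster reasoned that the nitro group would leave the alkene poor in electrons. It thought that a cyclic diene, locked in its reactive shape, should be an eager partner. The methyl group on C7 was expected to matter little, since the forecaster pictured it meeting only the methylene end. The forecaster concluded that the climb should be an easy one. For the energy of reaction, it reasoned that trading two pi bonds for two sigma bonds should release a lot of energy.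

Now I need a convention: energies are given in electronic energy at ωB97M-V/def2-TZVP//B3LYP-D3(BJ)/def2-SVP in the gas phase, unless something else is named, and a barrier is counted from the separated molecules. For this saddle point I get a 9.8 kcal/mol barrier in electronic energy above the separated molecules at ωB97M-V/def2-TZVP//B3LYP-D3(BJ)/def2-SVP in the gas phase. On the climb: the blind forecast of 13.0 kcal/mol for the barrier in electronic energy above the separated molecules at ωB97M-V/def2-TZVP//B3LYP-D3(BJ)/def2-SVP in the gas phase lies 3.2 kcal/mol over the calculated value. The product side comes next, with a -34.0 kcal/mol reaction energy in electronic energy between the separate, relaxed molecules of the two sides at ωB97M-V/def2-TZVP//B3LYP-D3(BJ)/def2-SVP in the gas phase. The blind forecast of -30.0 kcal/mol for the reaction energy in electronic energy between the separate, relaxed molecules of the two sides at ωB97M-V/def2-TZVP//B3LYP-D3(BJ)/def2-SVP in the gas phase lies 4.0 kcal/mol over the calculated value.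

That one saddle point carries several numbers. I set them side by side: keeping the structures of the saddle point and of the minima on both sides as B3LYP-D3(BJ)/def2-SVP gave them, the barrier in electronic energy above the separated molecules in the gas phase is 4.1 kcal/mol at B3LYP-D3(BJ)/def2-SVP, 13.7 kcal/mol at B3LYP/6-31G(d), 8.2 kcal/mol at B3LYP-D3(BJ)/def2-TZVP, 1.6 kcal/mol at PBE0-D3(BJ)/def2-SVP and 9.8 kcal/mol at ωB97M-V/def2-TZVP. I go through the shifts one at a time. One change of functional and basis: in electronic energy in the gas phase, the change from B3LYP-D3(BJ)/def2-SVP to B3LYP/6-31G(d)//B3LYP-D3(BJ)/def2-SVP raises the barrier, counted from the separated molecules, by 9.6 kcal/mol. With the basis set alone exchanged, in electronic energy in the gas phase, the change from B3LYP-D3(BJ)/def2-SVP to B3LYP-D3(BJ)/def2-TZVP//B3LYP-D3(BJ)/def2-SVP raises the barrier, counted from the separated molecules, by 4.0 kcal/mol. With the functional alone exchanged, in electronic energy in the gas phase, the change from B3LYP-D3(BJ)/def2-SVP to PBE0-D3(BJ)/def2-SVP//B3LYP-D3(BJ)/def2-SVP lowers the barrier, counted from the separated molecules, by 2.6 kcal/mol.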